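I look for the bonds to make and break in `C=CC(C)(C)c1cc(/C=C/C(=O)c2cc[c:1]([O-:9])cc2)c(OC)cc1OC.C[CH2:4][Br:8]>>C=CC(C)(C)c1cc(/C=C/C(=O)c2cc[c:1]([O:9][CH2:4]C)cc2)c(OC)cc1OC.[Br-:8]`. O9-C4 forms. C4-Br8 breaks. As drawn, from left to right, this step is a displacement of halide from an alkyl halide by an aryloxide.

Now I read the partners. O9 carries the negative charge of the substrate and is bonded to C1, a ring carbon para to the ketone. C4 is the methylene carbon of the bromoethane, bonded to a methyl group and to Br8. In the product, O9 is bonded to both C1 and C4. Br8 stands alone as bromide and carries the negative charge. The enone chain and the two methoxy groups are drawn the same on both sides, so I leave them aside.

The saddle point between these two sides is one structure, yet I can quote several numbers for it. How high is the barrier? What happens to that number when I change the kind of energy? What happens when I change the zero?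

I fix my convention now: unless the sentence names something else, read every energy as electronic energy from OrbMol v2 in the gas phase and every barrier as measured from the separated molecules. Structures and energies are those of the neural network potential OrbMol v2, which imitates ωB97M-V/def2-TZVPD; only one starting conformer was followed. This step has a barrier of 4.6 kcal/mol, in electronic energy, above the separated molecules.

Next comes the kind of energy. I leave bare electronic energy and go to free energy. Going from electronic energy to free energy (low modes after Grimme, 1 atm) raises the barrier, counted from the separated molecules, by 13.2 kcal/mol. That gives a barrier of 17.8 kcal/mol, in free energy (low modes after Grimme, 1 atm), above the separated molecules.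

The standard state of a free energy is the fixed pressure or concentration of each species to which that free energy refers, and for dissolved species it is a concentration. I change that reference now. Going from electronic energy to free energy (low modes after Grimme, 1 M) raises the barrier, counted from the separated molecules, by 11.3 kcal/mol. The same saddle point now has a barrier of 15.9 kcal/mol, in free energy (low modes after Grimme, 1 M), above the separated molecules.

Now the zero. Two partners offer two zeros: the separated molecules, or the two molecules held together as one pair. I return to electronic energy for this comparison. Counted from the complex of the two partners the barrier in electronic energy is 9.9 kcal/mol higher than counted from the separated molecules. I write that down as a barrier of 14.5 kcal/mol, in electronic energy, above the complex of the two partners. The free-energy counterpart is a barrier of 16.5 kcal/mol, in free energy (low modes after Grimme, 1 atm), above the complex of the two partners.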